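Groups first, as drawn in `FC(F)(F)[C:3]([CH:2]=[CH2:5])=[CH2:9].C/[N:1]=[CH:4]/C1CC1>>C[N:1]1[CH2:5][CH:2]=[C:3](C(F)(F)F)[CH2:9][C@@H:4]1C1CC1`: the trifluoromethyl group sits on C3, an inner carbon of the diene, C5 and C9 are bare methylene ends, N1 carries a methyl group and C4 carries a cyclopropyl group. The step drawn here, read from left to right, is a hetero-Diels-Alder reaction of a diene with a heterodienophile.

Two bonds form, C9-C4 and C5-N1. C4-N1 drops to a single bond. C3-C2 rises to a double bond, while C9-C3 and C2-C5 drop to single bonds. The new ring has six members. The path studied here is the exo one.

The forecaster reasoned that the trifluoromethyl group would lower the frontier orbital energies of the diene. Against a neutral imine that pairing should be electronically mismatched. The imine was also expected to be a poor dienophile without acid or a strongly withdrawing group on nitrogen. The forecaster concluded that the barrier would be higher than for a simple butadiene with an activated dienophile. On the energy of reaction, the forecaster reasoned that two pi bonds would become two sigma bonds in a six-membered ring. That gain should shrink somewhat through the lost conjugation of the diene and, the forecaster mistakenly thought, the more substituted alkene carbon that ends up bearing the trifluoromethyl group; greater substitution in fact tends to make an alkene more stable. The forecaster expected a moderate release of energy overall.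

So, how high is the climb? Energies are given in electronic energy at ωB97M-V/def2-TZVP//B3LYP-D3(BJ)/def2-SVP in the gas phase and a barrier is counted from the separated molecules, unless something else is named. The saddle point of this exo path has a barrier that comes to 21.3 kcal/mol in electronic energy above the separated molecules at ωB97M-V/def2-TZVP//B3LYP-D3(BJ)/def2-SVP in the gas phase. The blind forecast of 24.0 kcal/mol for the barrier in electronic energy above the separated molecules at ωB97M-V/def2-TZVP//B3LYP-D3(BJ)/def2-SVP in the gas phase proved 2.7 kcal/mol too high.

Now the ladder of energy kinds. Zero-point energy is the vibrational energy that a molecule keeps even at absolute zero. Including it brings a barrier that comes to 23.2 kcal/mol in electronic energy with zero-point energy above the separated molecules at ωB97M-V/def2-TZVP//B3LYP-D3(BJ)/def2-SVP in the gas phase. Next on the ladder stands a barrier that comes to 22.5 kcal/mol in enthalpy above the separated molecules at ωB97M-V/def2-TZVP//B3LYP-D3(BJ)/def2-SVP in the gas phase. One rung on, I note a barrier that comes to 36.4 kcal/mol in free energy (harmonic, 1 atm) above the separated molecules at ωB97M-V/def2-TZVP//B3LYP-D3(BJ)/def2-SVP in the gas phase. At B3LYP-D3(BJ)/def2-SVP in the gas phase, free energy (harmonic, 1 atm) in place of electronic energy raises the barrier, counted from the separated molecules, by 15.1 kcal/mol. Swapping the treatment of the low modes gives a barrier that comes to 37.2 kcal/mol in free energy (low modes after Grimme, 1 atm) above the separated molecules at ωB97M-V/def2-TZVP//B3LYP-D3(BJ)/def2-SVP in the gas phase. The standard state is the remaining switch. With that switch thrown, I note a barrier that comes to 34.5 kcal/mol in free energy (harmonic, 1 M) above the separated molecules at ωB97M-V/def2-TZVP//B3LYP-D3(BJ)/def2-SVP in the gas phase. Its counterpart is a barrier that comes to 35.3 kcal/mol in free energy (low modes after Grimme, 1 M) above the separated molecules at ωB97M-V/def2-TZVP//B3LYP-D3(BJ)/def2-SVP in the gas phase.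

Where does the step lead? The step ends with a reaction energy of -28.9 kcal/mol in electronic energy between the minima at the two ends of the path at B3LYP-D3(BJ)/def2-SVP in the gas phase. The calculation also gives a reaction energy of -30.9 kcal/mol in electronic energy between the minima at the two ends of the path at ωB97M-V/def2-TZVP//B3LYP-D3(BJ)/def2-SVP in the gas phase. The step also has a reaction energy of -36.2 kcal/mol in electronic energy between the separate, relaxed molecules of the two sides at ωB97M-V/def2-TZVP//B3LYP-D3(BJ)/def2-SVP in the gas phase. The blind forecast of -31.0 kcal/mol for the reaction energy in electronic energy between the separate, relaxed molecules of the two sides at ωB97M-V/def2-TZVP//B3LYP-D3(BJ)/def2-SVP in the gas phase proved 5.2 kcal/mol too high.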